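The bonds to make and break, read by label from `C/[CH:7]=[CH:2]\O.C[C:6](=O)[C:8](N)=O>>C[C:6](=O)[C@H:7](C)[C@H:2](O)[C:8](N)=O`: C8-C2 forms, C6-C7 forms, C8-C6 breaks, and C2-C7 drops to a single bond. What is called its class here: steps of two public data sets, computed anew, whose bonds form, break and change in order between the same elements and in the same pattern as this one's. Two molecules go in, and neither holds a ring. The one on the left is an enol, `C/[CH:7]=[CH:2]\O`, with its carbon-carbon double bond between C7 and C2. C7 carries a methyl group and one hydrogen. C2 carries a hydroxyl group and one hydrogen. The methyl and hydroxyl groups are drawn cis across that double bond. The other molecule is an alpha-ketoamide, `C[C:6](=O)[C:8](N)=O`, in which two carbonyl carbons stand directly bonded to each other. C6 is the ketone carbon, with its oxygen and a methyl group. C8 is the amide carbon, with its oxygen and the amide nitrogen. All four reacting atoms are carbons, and no bond to hydrogen stands among the changes. At the saddle point, C2, C7, C6 and C8 form a ring of four atoms. The product, `C[C:6](=O)[C@H:7](C)[C@H:2](O)[C:8](N)=O`, is an open chain in which the C7 and C2 pair stands between the ketone carbon and the amide carbon. C6 now bears C7 in addition to its oxygen and methyl group. C7 bears C6, C2, its methyl group and its hydrogen. C2 bears C7, C8, its hydroxyl group and its hydrogen. C8 bears C2 in addition to its oxygen and the amide nitrogen. C7 and C2 are drawn as stereocentres. Gas phase, electronic energies, barriers from the separated molecules; the geometries come from B3LYP-D3(BJ)/def2-SVP. 0.0 kcal/mol: by so much this step's barrier moves from M06-2X/def2-TZVP, 48.3 kcal/mol, to ωB97M-V/def2-TZVP, 48.3 kcal/mol. In its class, 189 steps computed alike, the same change comes to +0.1 kcal/mol in the median and to between -1.0 kcal/mol and +1.5 kcal/mol in eight of ten: this step lies inside that span. The class's median move, +0.1 kcal/mol, is small: what counts on a next step of this class computed alike is the allowance: the barrier at M06-2X/def2-TZVP with the median added came within 1.4 kcal/mol of the barrier at ωB97M-V/def2-TZVP in eight of ten or more of these steps. For this step the sum is 48.4 kcal/mol and the barrier at ωB97M-V/def2-TZVP 48.3 kcal/mol: 0.1 kcal/mol apart, within the allowance; with nothing added the two barriers lie 0.0 kcal/mol apart; this step is one of the 189 steps counted.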